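`O=[C:7]1[CH2:3][C@H:8](c2ccncc2)[O:4]1`

A pyridine ring and one hydrogen sit on C8, with the ring joined through the carbon opposite the ring nitrogen; two hydrogens sit on the neighbouring C3, and an exocyclic carbonyl oxygen sits on C7, in the reaction `O=[C:7]1[CH2:3][C@H:8](c2ccncc2)[O:4]1>>O=[C:7]=[O:4].c1cc([CH:8]=[CH2:3])ccn1`. The step drawn here, read from left to right, is a loss of carbon dioxide from a beta-lactone ([2+2] cycloreversion to an alkene). The reactant `O=[C:7]1[CH2:3][C@H:8](c2ccncc2)[O:4]1` is a four-membered ring of C3, C7, O4 and C8, in which C7 is bonded to C3 and O4, and C8 to O4 and C3. C8 is its one stereocentre, drawn as a single enantiomer. The product side holds two separate molecules. One is carbon dioxide, `O=[C:7]=[O:4]`, whose central carbon C7 carries O4 and the carbonyl oxygen of the reactant. The other is vinylpyridine, `[CH2:3]=[CH:8]c1ccncc1`, an alkene with C3 as its methylene end and C8 as the carbon that bears the pyridine ring, and it has no stereocentre. The C3-C7 bond breaks, and the C8-O4 bond breaks. C3-C8 rises to a double bond. O4-C7 rises to a double bond. Both levels are run on one set of geometries, from B3LYP-D3(BJ)/def2-SVP; the comparison is of electronic energies in the gas phase; reaction energies are differences between the separate, relaxed molecules of the two sides. The reaction energy of this step is -15.2 kcal/mol at B3LYP/def2-SVP, -11.8 kcal/mol at B3LYP-D3(BJ)/def2-SVP: the reaction energy shifts by +3.4 kcal/mol. In this class, with 172 steps counted, the same change of level shifts the reaction energy by +4.2 kcal/mol in the median, by +3.4 kcal/mol to +4.8 kcal/mol in eight of ten; among those counted, this step lies at the lower end of that span. With a further step of this class in hand, the reaction energy at B3LYP-D3(BJ)/def2-SVP is estimated as the one at B3LYP/def2-SVP plus 4.2 kcal/mol, with a margin of 0.8 kcal/mol, as far as that span reaches from the median; the margin is on the shift between the two levels alone, not on how accurate either level is. On this step: -15.2 kcal/mol plus 4.2 kcal/mol gives -11.0 kcal/mol; the value computed at B3LYP-D3(BJ)/def2-SVP is -11.8 kcal/mol, 0.8 kcal/mol away, inside the margin.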